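The groups at the reacting atoms can be read straight off the drawing `CCC[CH:7]=[O+:4][BH-:5](C)C>>CCC[CH2:7][O:4][B:5](C)C`: the carbon C7 bears an unbranched propyl chain and one hydrogen of its own, and the boron B5 bears two methyl groups and the hydrogen H5. The step drawn here, read from left to right, is a hydride shift from boron to carbon in the Lewis adduct of a borane and a carbonyl compound.

Here the carbonyl compound is butanal and the borane is dimethylborane. The aldehyde oxygen O4 is the link between them, joined to C7 by a double bond and to B5 by a single bond. Reading along the adduct, the atoms run from the propyl chain to C7, then O4, then B5. The formal charges sit on this link: plus on O4 and minus on B5. Boron has four neighbours in the adduct: two methyl carbons, H5 and O4. C7 has three: the end carbon of the propyl chain, its hydrogen and O4.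

H5 is the atom that changes partner. B5-H5 breaks and H5-C7 forms, and C7-O4 drops to a single bond. B5-O4 is drawn as a single bond on both sides of the arrow. The propyl chain and the two methyl groups are drawn unchanged.

The product, butoxydimethylborane, carries no formal charges. New in it is the bond H5-C7: C7 now bears two hydrogens, the propyl chain and O4, and B5 bears three groups, the two methyl groups and O4.

Geometries from B3LYP-D3(BJ)/def2-SVP; on them electronic energies in the gas phase, barriers from the reactant at its lowest located minimum. At B3LYP-D3(BJ)/def2-SVP this step's barrier is 12.1 kcal/mol, at ωB97M-V/def2-TZVP 11.6 kcal/mol: a move by -0.5 kcal/mol. Its class, 120 steps computed alike, has a median of -1.8 kcal/mol for that change, with eight of ten from -2.6 kcal/mol to -0.8 kcal/mol: this step lies over the upper end of that span. Add the class's median to a barrier at B3LYP-D3(BJ)/def2-SVP: in eight of ten or more of these steps the sum lay within 1.0 kcal/mol of the barrier at ωB97M-V/def2-TZVP; on a next step of the class allow for as much. For this step the sum did not come within the allowance: 10.3 kcal/mol, 1.3 kcal/mol from its barrier at ωB97M-V/def2-TZVP; without the median added the miss is 0.5 kcal/mol; this step is one of the 120 steps counted.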